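The exam question asks how high the barrier of `Fc1ccccc1[C:4]#[N+:1][S-:6].C[C:2]#[C:8]CO>>C[c:2]1[c:4](-c2ccccc2F)[n:1][s:6][c:8]1CO` is and what its transition state looks like.

On seeing the structures the forecaster thought that the step should be strongly exothermic, since no bond would break outright and the new ring would be stabilised at once. It reasoned that the transition state should therefore sit on the reactant side and that it should be early.

The step drawn here, read from left to right, is a 1,3-dipolar cycloaddition of a nitrile sulfide to an alkyne. Partner A is `Fc1ccccc1[C:4]#[N+:1][S-:6]`, which bears N1, C4 and S6, and partner B is `C[C:2]#[C:8]CO`, which bears C2 and C8.

The drawing fixes the atoms that matter. In partner A a triple bond joins C4 to N1, N1 carries the formal positive charge, S6 carries the formal negative charge, and C4 bears the ortho-fluorophenyl group. In partner B a triple bond joins C2 to C8, C2 bears the methyl group, and C8 bears the hydroxymethyl group. The new bonds are C4-C2 and S6-C8. The product is a five-membered ring with nitrogen and sulfur as neighbours. In that ring the methyl-bearing C2 stands next to C4, and the hydroxymethyl-bearing C8 stands next to S6.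

The forecaster expected the two forming bonds to differ in length. It reasoned that C4 should be the electrophilic end of the dipole and C2 the more electron-rich alkyne carbon (probably a mistake about the alkyne, where C8 is likely the richer carbon), so the carbon-carbon contact should be shorter and more developed. It expected the sulfur-carbon contact to stay longer, since it pictured sulfur as large and soft, with long bonds to carbon. For the height of the climb, the forecaster reasoned that a reactive, short-lived dipole should face a low electronic barrier. It argued that bringing two molecules together should then add a free-energy cost on top.

Now the calculation, beginning with the shape of the path. The path runs in one stage, and its saddle point has a single imaginary frequency of 357i cm-1.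

The geometry of that saddle point comes next. The optimised structure has C4-C2 at 2.32 Å at the transition state. The forecast of 2.25 Å for C4-C2 came out 0.07 Å too short, which counts as a hit. The sulfur contact in the same structure shows S6-C8 at 2.69 Å. The forecast of 2.55 Å for S6-C8 came out 0.14 Å too short, which counts as a hit. For comparison, the closed ring has C4-C2 at 1.44 Å at the product end of the path and S6-C8 at 1.73 Å.

Lengths alone leave open how far the electrons have moved, and that needs two further measures. For these, charges are IAO charges and bond orders are Wiberg bond orders in the IAO basis, at B3LYP-D3(BJ)/def2-SVP. The saddle point carries a C4-C2 bond order of 0.23 at the transition state and an S6-C8 bond order of 0.22. The two multiple bonds of the starting molecules stand at a C4-N1 bond order of 2.16 and a C2-C8 bond order of 2.53. The two forming bonds have made 19% of their change in bond order on average, and at the transition state, S6-C8 and C4-C2 are about equally far along. The computed structure also has a synchronicity of 0.99 at the transition state. The blind forecast that the transition state would be early holds: the transition state is early.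

The motion across the saddle point can be split between the two contacts: of the stretching of the two forming bonds in the imaginary mode, C4-C2 makes up 79%, and of the stretching of the two forming bonds in the imaginary mode, S6-C8 makes up 21%.

Charge flow between the molecules is the next item. Partner A has given up 0.03 e of charge at the transition state, and partner B has taken up 0.03 e of charge at the transition state. Among the frontier orbitals of the separate partners, the gap from the HOMO of partner B to the LUMO of partner A at B3LYP-D3(BJ)/def2-SVP, 4.9 eV, is smaller than the gap from the HOMO of partner A to the LUMO of partner B at B3LYP-D3(BJ)/def2-SVP, 6.5 eV.

Energies enter at this point. Here, unless something else is named, an energy here is a free energy (low modes after Grimme, 1 M) at ωB97M-V/def2-TZVP on geometries from B3LYP-D3(BJ)/def2-SVP in the gas phase, and a barrier is counted from the separated molecules. Reshaping each molecule for the saddle point has a price. Partner A carries an electronic distortion energy of partner A of 14.7 kcal/mol at B3LYP-D3(BJ)/def2-SVP in the gas phase. Partner B carries an electronic distortion energy of partner B of 10.6 kcal/mol at B3LYP-D3(BJ)/def2-SVP in the gas phase. Against these stands an electronic interaction energy of -17.1 kcal/mol between the two distorted partners at the transition state at B3LYP-D3(BJ)/def2-SVP in the gas phase. Across the whole step the calculation places a reaction energy in free energy (low modes after Grimme, 1 M) between the separate, relaxed molecules of the two sides at ωB97M-V/def2-TZVP//B3LYP-D3(BJ)/def2-SVP in the gas phase that comes to -67.3 kcal/mol.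

That leaves the climb itself. The computed path has a barrier in electronic energy above the separated molecules at B3LYP-D3(BJ)/def2-SVP in the gas phase that comes to 8.1 kcal/mol. Last comes a barrier in free energy (low modes after Grimme, 1 M) above the separated molecules at ωB97M-V/def2-TZVP//B3LYP-D3(BJ)/def2-SVP in the gas phase that comes to 25.0 kcal/mol. The blind forecast of 26.0 kcal/mol for the barrier in free energy (low modes after Grimme, 1 M) above the separated molecules at ωB97M-V/def2-TZVP//B3LYP-D3(BJ)/def2-SVP in the gas phase came out 1.0 kcal/mol too high, which counts as a hit.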